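Here is what the forecaster saw, and you can see it too: `Cl[c:3]1o[cH:4][cH:5][cH:2]1.Fc1cccc([CH:1]=[O:6])c1>>Fc1cccc([C@@H:1]2[C@@:3]3(Cl)O[C@H:4]([CH:5]=[CH:2]3)[O:6]2)c1`. The forecaster thought that both molecules would be poor for this job. As drawn, from left to right, this step is a hetero-Diels-Alder reaction of a diene with a heterodienophile. Partner A is `Cl[c:3]1[cH:2][cH:5][cH:4]o1`, which bears C2, C3, C4 and C5, and partner B is `[O:6]=[CH:1]c1cccc(F)c1`, which bears C1 and O6.

Read the drawing with me for a moment. Partner A is a five-membered ring with one oxygen in it, and the chlorine stands on C3. Partner B has a benzene ring that bears a fluorine and the carbonyl group made of C1 and O6. Which bonds must form? C3-C1 forms and C4-O6 forms, and you can trace both on the product: C3 keeps its chlorine, and C4 ends up bonded to two oxygens. C2-C5 rises to a double bond, while C3-C2, C5-C4 and C1-O6 each drop to a single bond.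

What would you make of that with no computer at hand? The forecaster reasoned that the five-membered ring would surrender its special stabilisation and that a carbonyl group without acid activation would be a weak partner. The chlorine on C3 should raise the barrier further, and the fluorine should help a little. The price of uniting two molecules would come on top. The forecaster concluded that the barrier would have to pay for all of this. And the look of the transition state? The forecaster judged that the product would be an unstable acetal and that the reaction would be close to thermoneutral or uphill. It concluded that the transition state should be late, with both forming bonds relatively short.

Now turn to the calculation. The setting, unless another is named: free energy (harmonic, 1 M), ωB97M-V/def2-TZVP//B3LYP-D3(BJ)/def2-SVP, the gas phase, with a barrier measured from the separated molecules. The saddle point has a single imaginary frequency of 562i cm-1, and the path runs in one stage. There the reacting atoms form a ring of six atoms, in the endo arrangement.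

What does it cost you to reach that shape? The 30.9 kcal/mol of electronic energy to distort partner A, the 16.3 kcal/mol of electronic energy to distort partner B and the electronic interaction energy of -25.2 kcal/mol between them add up to the barrier of 22.0 kcal/mol in electronic energy above the separated molecules at B3LYP-D3(BJ)/def2-SVP in the gas phase. The climb itself comes out as a barrier of 35.8 kcal/mol above the separated molecules, in free energy (harmonic, 1 M) at ωB97M-V/def2-TZVP//B3LYP-D3(BJ)/def2-SVP in the gas phase. The blind forecast of 40.0 kcal/mol for the barrier in free energy (harmonic, 1 M) above the separated molecules at ωB97M-V/def2-TZVP//B3LYP-D3(BJ)/def2-SVP in the gas phase turned out 4.2 kcal/mol too high. The step as a whole carries a 15.7 kcal/mol reaction energy between the separate, relaxed molecules of the two sides, in free energy (harmonic, 1 M) at ωB97M-V/def2-TZVP//B3LYP-D3(BJ)/def2-SVP in the gas phase.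

Next, look at the geometry of the saddle point. The optimised structure has C3-C1 measuring 1.94 Å at the transition state. The forecast of 2.02 Å for C3-C1 turned out 0.08 Å too long, which counts as a hit. On the carbon-oxygen side you find C4-O6 measuring 1.92 Å. The forecast of 2.22 Å for C4-O6 turned out 0.30 Å too long. The finished bonds show C3-C1 measuring 1.58 Å at the product end of the path and C4-O6 measuring 1.45 Å.

How far along is the saddle point, then? Charges are IAO charges and bond orders are Wiberg bond orders in the IAO basis, at B3LYP-D3(BJ)/def2-SVP. The two new bonds have reached a C3-C1 bond order of 0.53 at the transition state and a C4-O6 bond order of 0.43. In the old ring you read a C2-C5 bond order of 1.62, a C3-C2 bond order of 1.18 and a C5-C4 bond order of 1.21, and the carbonyl group stands at a C1-O6 bond order of 1.33. What about charge? Partner A has given up 0.26 e of charge at the transition state, and partner B has taken up 0.26 e of charge at the transition state. The pair of forming bonds has a synchronicity of 0.89 at the transition state. The two forming bonds have made 53% of their change in bond order on average at the transition state. The blind forecast that the transition state would be late does not hold: the transition state is central.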